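`C[CH:9](C)/[C:4]([OH:3])=[CH:5]/C(N)=O`

Bonds to make and break, for my later self: C9-C5 to make, C9-C4 to break, in `C[CH:9](C)/[C:4]([OH:3])=[CH:5]/C(N)=O>>[H]/[O+:3]=[C-:4]\[CH:5](C(N)=O)[CH:9](C)C`. A class here gathers steps in which the same bonds change; in this step a carbon-carbon bond forms, a carbon-carbon bond breaks, a carbon-oxygen single bond becomes a double bond and a carbon-carbon double bond becomes a single bond; its fellow members are steps that start from one molecule, from a public data set, recomputed here. Of a structure only the changing bonds, and which of them have an atom in common, decide on membership; 10 non-hydrogen atoms is the largest member's size. The reactant is an enol with an open chain. C4 carries the hydroxyl group, which is O3 with its hydrogen, and it also carries an isopropyl group through C9. C9 is the central carbon of that isopropyl group, with two methyl groups and one hydrogen on it. C4 is double-bonded to C5. C5 carries one hydrogen and the amide group, whose carbonyl carbon bears an amino group and a doubly bonded oxygen. Now the changes. C9-C4 breaks and C9-C5 forms, which gives C9 a new partner among the two carbons of the enol. C4-O3 rises to a double bond, and C4-C5 drops to a single bond. At the saddle point, C4, C5 and C9 form a ring of three atoms, and O3 lies outside it. The product is an isomer of the reactant. What is new in it: C5 bears the isopropyl group beside its hydrogen and the amide group, C4 has two neighbours, O3 and C5, and a formal negative charge, and O3 has a formal positive charge. Measured from the minimum at the reactant end of the path, the two barriers share one level, B3LYP-D3(BJ)/def2-SVP, which also gave geometries and harmonic frequencies; the gas counts as ideal, 1 atm, 298.15 K; in this class one molecule passes through the saddle point. From electronic to Gibbs free energy a barrier adds three changes: zero-point energy, thermal enthalpy, and entropy times minus the temperature. -2.2 kcal/mol: that is the correction of this step, whose barrier is 95.8 kcal/mol in electronic energy and 93.6 kcal/mol in free energy. Taken alone the entropy term amounts to -0.1 kcal/mol; with one molecule, translation is kept and rotation nearly so, and what changes is vibration. In the 65 steps counted for this class the median correction is -1.3 kcal/mol, four in five from -2.2 kcal/mol to -0.6 kcal/mol; this step's correction lies at the lower end of that range. To estimate a further step of this class, take 1.3 kcal/mol off its electronic barrier and expect to be within 0.9 kcal/mol, as for at least four in five counted steps. Here: 95.8 kcal/mol less 1.3 kcal/mol leaves 94.5 kcal/mol, against 93.6 kcal/mol computed: 0.9 kcal/mol apart, inside the margin.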